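`Br[c:6]1[cH:3][cH:9]o[cH:5]1.c1ccc([C:7](c2ccccc2)=[S:4])cc1`

The bonds to make and break sit at C9, C7, C5 and S4 of `Br[c:6]1[cH:3][cH:9]o[cH:5]1.c1ccc([C:7](c2ccccc2)=[S:4])cc1>>Br[C:6]1=[CH:3][C@H:9]2O[C@@H:5]1[S:4][C:7]2(c1ccccc1)c1ccccc1`. As drawn, from left to right, this step is a hetero-Diels-Alder reaction of a diene with a thiocarbonyl compound. The diene is a bromofuran: a five-membered ring of one oxygen and the four carbons C5, C6, C3 and C9, with the oxygen joined to C5 and to C9. Bromine is on C6, next to C5, and C3, C5 and C9 each carry one hydrogen. C5 and C9 are the two ends of the diene. The thiocarbonyl compound is thiobenzophenone: C7 carries two phenyl rings and a double bond to S4. C9-C7 forms at one end of the diene and C5-S4 at the other, which puts the sulfur on the end next to the bromine-bearing C6. No bond breaks outright. C7-S4 drops to a single bond. In the furan ring, C9-C3 and C6-C5 drop to single bonds, and C3-C6 rises to a double bond. New in the product is a six-membered ring of C5, S4, C7, C9, C3 and C6, with the oxygen bridging C5 and C9. C5 now bears hydrogen, oxygen, sulfur and C6; C9 bears hydrogen, oxygen, C3 and C7; C7 bears sulfur, C9 and both phenyl rings. Counted from the separated molecules: electronic energies, gas phase, geometries from B3LYP-D3(BJ)/def2-SVP throughout. At M06-2X/def2-TZVP this step's barrier is 14.9 kcal/mol, at ωB97M-V/def2-TZVP 13.7 kcal/mol: a move by -1.2 kcal/mol. The moves of 148 steps computed alike in its class have the median +0.6 kcal/mol; the middle eight tenths reach from -0.5 kcal/mol to +1.2 kcal/mol: this step lies under the lower end of that span. The allowance is larger than the size of the class's median move, +0.6 kcal/mol, and carries more weight; on a next step computed alike the M06-2X/def2-TZVP barrier and the class's median together estimate the barrier that ωB97M-V/def2-TZVP would give, allowance 1.1 kcal/mol: it held in eight of ten or more of these steps. This step itself: 14.9 kcal/mol at M06-2X/def2-TZVP against 13.7 kcal/mol at ωB97M-V/def2-TZVP, 1.2 kcal/mol apart; with the median added 15.5 kcal/mol, 1.8 kcal/mol apart: outside the allowance; here the barrier at M06-2X/def2-TZVP taken as it is lies nearer than the sum. The 148 steps counted include this step.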